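`C[C:4]#[N+:8][O-:3].C[C:5](c1ccc(OC(F)(F)F)cc1)=[S:2]`

Two bonds have to be made, C4-S2 and O3-C5, and nothing in the drawing has to break outright. S2-C5 drops to a single bond, C4-N8 is drawn triple on the left and double on the right, and N8-O3 is drawn single on both sides. A sceptic takes the reaction as drawn as a claim to be checked: `C[C:4]#[N+:8][O-:3].C[C:5](c1ccc(OC(F)(F)F)cc1)=[S:2]>>C[C:4]1=[N:8][O:3][C@@:5](C)(c2ccc(OC(F)(F)F)cc2)[S:2]1`. As drawn, from left to right, this step is a 1,3-dipolar cycloaddition of a nitrile oxide to a thiocarbonyl group.

Read the partners atom by atom, taking nothing on trust. In `C[C:4]#[N+:8][O-:3]`, C4 carries a methyl group and is joined by a triple bond to N8; N8 has a formal positive charge and holds O3, which has a formal negative charge. In `C[C:5](c1ccc(OC(F)(F)F)cc1)=[S:2]`, C5 carries a methyl group and a benzene ring, S2 is double-bonded to C5, and the ring bears a trifluoromethoxy group para to C5. The drawing pairs C4 with S2 and O3 with C5, so C4, N8, O3, C5 and S2 close a ring of five atoms in `C[C:4]1=[N:8][O:3][C@@:5](C)(c2ccc(OC(F)(F)F)cc2)[S:2]1`. The formal charges on N8 and O3 are gone there, and C5 holds S2, O3, the methyl group and the ring.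

A drawing is silent on heights and distances, and a sceptic asks for both. Every figure here has its terms: unless the sentence names something else, read every energy as electronic energy at B3LYP-D3(BJ)/def2-SVP in the gas phase and every barrier as measured from the complex of the two partners. For the bonds, the charges are IAO charges and the bond orders are of Wiberg's kind, in the IAO basis.

How far apart do C4 and S2 stand, and O3 and C5, on the climb? The point at 26% of the stretch of the path in which the bonds change has an electronic energy at B3LYP-D3(BJ)/def2-SVP in the gas phase of 10.9 kcal/mol above the complex of the two partners, with 2.49 Å for C4-S2 (bond order 0.21), 2.42 Å for O3-C5 (0.15).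

Where, on that same scale, does the transition state lie? The transition state lies at 33% of the stretch of the path in which the bonds change.

How high does it stand? The calculation gives a barrier of 11.3 kcal/mol at B3LYP-D3(BJ)/def2-SVP in the gas phase, in electronic energy, above the complex of the two partners. Beside that stands a barrier of 12.3 kcal/mol at ωB97M-V/def2-TZVP//B3LYP-D3(BJ)/def2-SVP in the gas phase, in electronic energy, above the complex of the two partners.

How much of the change in bond order has been made at that saddle point, and is it early or late? At the transition state the two forming bonds stand, on average, at 25% of their change in bond order; under 40% counts as early and over 60% as late, so it is early; the per cent of the stretch measures something else, the place on the way.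

And what has become of C4-S2 and O3-C5 on the product side of the transition state? The point at 73% of the stretch of the path in which the bonds change has an electronic energy at B3LYP-D3(BJ)/def2-SVP in the gas phase of 4.7 kcal/mol below the complex of the two partners, with 1.96 Å for C4-S2 (bond order 0.85), 1.91 Å for O3-C5 (0.59).

The path goes on beyond the point at 73% of that stretch: the energy there is still 20.1 kcal/mol above the minimum at the product end of the path. The step carries a -24.8 kcal/mol reaction energy at B3LYP-D3(BJ)/def2-SVP in the gas phase, in electronic energy, between the minima at the two ends of the path. For steps of this kind the more reliable ωB97M-V/def2-TZVP puts the reaction energy about 10 kcal/mol lower than B3LYP-D3(BJ)/def2-SVP does, which would make it about -35 kcal/mol for this step.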